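One bond has to be made in `C/[C:5]([N:3]=[N+:2]=[N-:7])=[N:4]\c1ccc(-c2cc(F)cc(F)c2)cc1>>C[c:5]1[n:3][n:2][n:7][n:4]1-c1ccc(-c2cc(F)cc(F)c2)cc1`, namely N4-N7, and no bond has to be broken outright. C5-N3 gains double-bond character, and N4-C5 drops to a single bond. Reading the left side, C5 carries the methyl group, N4 carries the aryl group with its difluorophenyl ring, and the azide chain runs from C5 through N3 and N2 to N7. N2 bears a formal positive charge and N7 a formal negative one. The new bond closes the chain back onto N4. The product has a five-membered ring of four nitrogens and one carbon. The step drawn here, read from left to right, is an azide-tetrazole ring closure.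

A chemist planning around this step wants one figure for the barrier, yet one saddle point can be quoted as several figures, all correct. How high is the climb? How far does the figure travel when the method for the energy changes? And what does a surrounding solvent do to it?

The starting convention comes first: unless something else is named, an energy here is an electronic energy at ωB97M-V/def2-TZVP on geometries from B3LYP-D3(BJ)/def2-SVP in the gas phase, and a barrier is counted from the minimum at the reactant end of the path. For this step the calculation arrives at a barrier in electronic energy above the minimum at the reactant end of the path at ωB97M-V/def2-TZVP//B3LYP-D3(BJ)/def2-SVP in the gas phase that comes to 15.1 kcal/mol.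

Now keep every structure as it is and change only the method behind the energy. The barrier in electronic energy above the minimum at the reactant end of the path in the gas phase, always with the saddle point and the minima on both sides as optimised at B3LYP-D3(BJ)/def2-SVP, comes to 14.3 kcal/mol at B3LYP-D3(BJ)/def2-SVP, 12.3 kcal/mol at B3LYP-D3(BJ)/6-31G(d), 14.8 kcal/mol at B3LYP-D3(BJ)/def2-TZVP, 15.0 kcal/mol at PBE0-D3(BJ)/def2-TZVP and 15.1 kcal/mol at ωB97M-V/def2-TZVP. Each alternative can be set beside the level that built the geometries. Take the first alternative: set against B3LYP-D3(BJ)/def2-SVP, B3LYP-D3(BJ)/6-31G(d)//B3LYP-D3(BJ)/def2-SVP lowers the barrier, counted from the minimum at the reactant end of the path, by 2.0 kcal/mol, both in electronic energy in the gas phase. Turning to the second, set against B3LYP-D3(BJ)/def2-SVP, B3LYP-D3(BJ)/def2-TZVP//B3LYP-D3(BJ)/def2-SVP moves the barrier, counted from the minimum at the reactant end of the path, by 0.4 kcal/mol, which counts as about the same, both in electronic energy in the gas phase. For the third, set against B3LYP-D3(BJ)/def2-SVP, PBE0-D3(BJ)/def2-TZVP//B3LYP-D3(BJ)/def2-SVP moves the barrier, counted from the minimum at the reactant end of the path, by 0.6 kcal/mol, which counts as about the same, both in electronic energy in the gas phase.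

Now the surroundings, with three continuum treatments to go through. In the first, going from the gas phase to a conductor-like polarizable continuum model of toluene at B3LYP-D3(BJ)/def2-SVP, in electronic energy, moves the barrier, counted from the minimum at the reactant end of the path, by 0.3 kcal/mol, which counts as about the same. In the second, going from the gas phase to a conductor-like polarizable continuum model of acetonitrile at B3LYP-D3(BJ)/def2-SVP, in electronic energy, moves the barrier, counted from the minimum at the reactant end of the path, by 0.7 kcal/mol, which counts as about the same. In the third, going from the gas phase to the SMD (solvation model based on density) continuum model of acetonitrile at B3LYP-D3(BJ)/def2-SVP, in electronic energy, lowers the barrier, counted from the minimum at the reactant end of the path, by 1.4 kcal/mol.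

Where does the step lead? The step shows a -11.2 kcal/mol reaction energy in electronic energy between the minima at the two ends of the path at B3LYP-D3(BJ)/def2-SVP in the gas phase. The calculation also finds a -17.4 kcal/mol reaction energy in electronic energy between the minima at the two ends of the path at ωB97M-V/def2-TZVP//B3LYP-D3(BJ)/def2-SVP in the gas phase.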